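`O=c1o[cH:3][cH:2][cH:6][cH:4]1.[CH:8]#[CH:5]>>O=C1O[C@H:3]2[CH:2]=[CH:6][C@@H:4]1[CH:8]=[CH:5]2`

`O=c1o[cH:3][cH:2][cH:6][cH:4]1.c1csc([C:5]#[CH:8])c1>>O=C1O[C@@H:3]2[CH:2]=[CH:6][C@H:4]1[CH:8]=[C:5]2c1cccs1`

Taken from left to right as drawn, each of the two reactions is a Diels-Alder reaction of a 2-pyrone with an alkyne.

The hydrogen member and the 2-thienyl member start from the same pyrone, with the ring oxygen on C3 and the carbonyl carbon on C4. Beside it on the left-hand side stands an alkyne, with C8 and C5 as its two carbons. In the hydrogen member both of these carbons carry hydrogen, and in the 2-thienyl member C5 carries the thiophene ring. Each right-hand side is one molecule, a bridged bicyclic lactone. Look for the new connections: C4-C8 and C3-C5 are the two bonds that form, and they close a six-membered all-carbon ring running C3, C2, C6, C4, C8, C5. No connection between two atoms is gone from the drawing. The bond types do change: C8-C5 drops to a double bond, C6-C2 rises to a double bond, and C2-C3 and C4-C6 drop to single bonds. The one group that differs between the members is on C5: hydrogen in one, 2-thienyl in the other. On the left-hand side it sits directly on C5 as an alkyne carbon, and on the right-hand side directly on C5 as an alkene carbon, which is one end of the new bond C3-C5.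

A difference of 1.0 kcal/mol or less is too close to call; above that, the lower reaction energy is the more negative or less positive one; the four reaction energies are computed at B3LYP-D3(BJ)/def2-SVP for the gas phase; both reaction energies are defined alike: the difference between the separate, relaxed molecules of the two sides, with the left-hand side subtracted; structures are not part of the comparison: reactants and products are those of B3LYP-D3(BJ)/def2-SVP, and so are the harmonic frequencies; the conditions behind a free energy are an ideal gas at 1 atm for each molecule, and 298.15 K; where two molecules become one, the free motion of two is traded for vibration in one, and the entropy so lost puts the reaction energy in free energy above the electronic one.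

The hydrogen member's reaction energy in electronic energy amounts to -37.4 kcal/mol, the 2-thienyl member's to -37.1 kcal/mol, 0.3 kcal/mol from each other: no lower member is named.

In free energy the hydrogen member shows a reaction energy of -21.4 kcal/mol, the 2-thienyl member one of -19.4 kcal/mol: a difference of 2.0 kcal/mol, and the hydrogen member lies lower.

Run the 2-thienyl member's reaction forwards and the hydrogen member's backwards, on paper: the energy of that exchange is the 2-thienyl member's reaction energy less the hydrogen member's.

The shifts from electronic energy to free energy are +16.0 kcal/mol (the hydrogen member) and +17.7 kcal/mol (the 2-thienyl member); with its sign, the difference is +0.3 kcal/mol before and +2.0 kcal/mol after the change, 1.7 kcal/mol apart.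

In this class, where 533 pairs of 315 reactions are counted, one reaction energy shifts by 17.9 kcal/mol and a pair's difference by 0.6 kcal/mol (median sizes); in eight pairs out of ten the difference changes by 1.9 kcal/mol at most; of 414 pairs with a lower member in electronic energy, that member is still the lower in free energy in 359, the other one in 2, and the call is too close in 53; this pair is one of the pairs counted for the class.

On a further pair from this class, the difference in free energy can be put equal to the one in electronic energy, a rule that is off by 1.9 kcal/mol or less eight times out of ten; the ranking is kept in 359 of 414 ranked pairs; for a single reaction energy the median shift is 17.9 kcal/mol: at least twice a difference's 0.6 kcal/mol; what is measured is the change of the kind of energy, not the error of the harmonic treatment.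

The rule, applied to this pair, misses by 1.7 kcal/mol, within the 1.9 kcal/mol allowed; in electronic energy no lower member can be named, while in free energy the hydrogen member lies lower.

How often such an estimate holds was counted on some computed cases of the class; for further cases it may hold less often.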